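Start with what is drawn. Partner A is `[N-:3]=[N+:4]=[N:7]c1ccc(C(F)(F)F)cc1`, which bears N3, N4 and N7, and partner B is `[CH:8]#[C:9]C(C)=O`, which bears C8 and C9. In partner A the three nitrogens sit in a row, and N7 is the one bonded to the benzene ring, which carries a trifluoromethyl group opposite the azide. N3 is the free end of the row and N4 stands in the middle. In partner B the triple bond joins C8, which bears only a hydrogen, to C9, which bears the acetyl group. The product `CC(=O)[c:9]1[cH:8][n:7](-c2ccc(C(F)(F)F)cc2)[n:4][n:3]1` is a ring of five atoms as drawn. To get there, N7-C8 forms and N3-C9 forms, so the aryl group and the acetyl group end up on opposite sides of the new ring.

What would one say from the drawing alone? The forecaster reasoned that the acetyl group pulls electron density out of the triple bond and makes the hydrogen-bearing carbon the more electrophilic end. The forecaster judged the aryl-bearing nitrogen to be the nucleophilic end of the azide, and it reasoned that the trifluoromethyl group would dampen this somewhat. The contact between these two atoms was therefore expected to be further along at the saddle point, and the other new bond should be the longer one there. For the barrier, the forecaster thought of a value in the middle of the range for uncatalysed reactions of this kind.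

Now to the optimised saddle point, where the reacting atoms form a ring of five atoms. There N3-C9 at the transition state, 2.23 Å, is longer than N7-C8, 2.12 Å. On the first of these distances, the blind forecast of 2.15 Å for N7-C8 at the transition state is 0.03 Å longer than the calculated value and counts as a hit. The forecast of 2.32 Å for N3-C9 is 0.09 Å longer than the calculated value and counts as a hit.

How far has each bond come? A word on definitions: bond orders are Wiberg bond orders in the IAO basis and charges are IAO charges, at B3LYP-D3(BJ)/def2-SVP. By that count N7-C8 has made 24% of its change in bond order at the transition state, and N3-C9 has made 21% of its change in bond order. As for the sequence, along the path N7-C8 and N3-C9 change together. Regarding which bond is ahead, the blind forecast that N7-C8 would be further along than N3-C9 at the transition state does not hold: at the transition state, N7-C8 and N3-C9 are about equally far along. On where the saddle point lies, the transition state is early.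

What does the climb cost? For the energies, barriers are counted from the separated molecules; unless something else is named they are given in enthalpy, in the gas phase, at ωB97M-V/def2-TZVP//B3LYP-D3(BJ)/def2-SVP. The calculation arrives at a barrier of 17.8 kcal/mol in enthalpy above the separated molecules at ωB97M-V/def2-TZVP//B3LYP-D3(BJ)/def2-SVP in the gas phase. The blind forecast of 17.0 kcal/mol for the barrier in enthalpy above the separated molecules at ωB97M-V/def2-TZVP//B3LYP-D3(BJ)/def2-SVP in the gas phase lies 0.8 kcal/mol under the calculated value and counts as a hit. A look at the two molecules separately tells where the effort goes: the 17.5 kcal/mol of electronic energy to distort partner A, the 6.8 kcal/mol of electronic energy to distort partner B and the electronic interaction energy of -12.4 kcal/mol between them add up to the barrier of 11.9 kcal/mol in electronic energy above the separated molecules at B3LYP-D3(BJ)/def2-SVP in the gas phase. The step ends at a -73.3 kcal/mol reaction energy in enthalpy between the separate, relaxed molecules of the two sides at ωB97M-V/def2-TZVP//B3LYP-D3(BJ)/def2-SVP in the gas phase.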